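The bonds to sort out in `CO[C@H:4]1[C:2](=O)[CH:5]=[C:7]1[N+](=O)[O-]>>CO/[CH:4]=[C:7](\[N+](=O)[O-])[CH:5]=[C:2]=O` are these: C2-C4 breaks, C2-C5 rises to a double bond, C7-C4 rises to a double bond, and C5-C7 drops to a single bond. No atom picks up a new partner here; all the changes run among the ring carbons. The starting material is a four-membered ring. C2 carries the ketone oxygen, C4 carries the methoxy group, and C7 carries the nitro group. The product is an open chain, with the methoxy group on one end, C2 and its oxygen on the other, and the nitro group on C7 in between.

The step drawn here, read from left to right, is an electrocyclic ring opening of a cyclobutenone to a vinylketene.

Anyone planning to make or handle this ring wants one number from all that: how high is the pass between ring and chain? Yet one saddle point can be quoted as several numbers, all correct. Which number goes with which kind of energy? How far apart do they sit? And where does the step end up compared with the ring?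

The starting convention comes now: unless something else is named, an energy here is an electronic energy at ωB97M-V/def2-TZVP on geometries from B3LYP-D3(BJ)/def2-SVP in the gas phase, and a barrier is counted from the reactant at its lowest located minimum. On that convention, the ring opening faces a barrier in electronic energy above the reactant at its lowest located minimum at ωB97M-V/def2-TZVP//B3LYP-D3(BJ)/def2-SVP in the gas phase that comes to 21.7 kcal/mol. This is the bare figure, and the ledger has further entries to work through, one at a time. The first entry is a barrier in electronic energy with zero-point energy above the reactant at its lowest located minimum at ωB97M-V/def2-TZVP//B3LYP-D3(BJ)/def2-SVP in the gas phase that comes to 20.3 kcal/mol. Enthalpy comes next, with a barrier in enthalpy above the reactant at its lowest located minimum at ωB97M-V/def2-TZVP//B3LYP-D3(BJ)/def2-SVP in the gas phase that comes to 20.3 kcal/mol. The free-energy column opens with a barrier in free energy (harmonic, 1 atm) above the reactant at its lowest located minimum at ωB97M-V/def2-TZVP//B3LYP-D3(BJ)/def2-SVP in the gas phase that comes to 20.7 kcal/mol. Treating the low modes after Grimme brings in a barrier in free energy (low modes after Grimme, 1 atm) above the reactant at its lowest located minimum at ωB97M-V/def2-TZVP//B3LYP-D3(BJ)/def2-SVP in the gas phase that comes to 20.5 kcal/mol.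

The standard state says at which reference concentration of a dissolved species, or pressure of a gas, a free energy is quoted. The two free energies so far use a pressure. With the reference changed to a concentration, the harmonic treatment gives a barrier in free energy (harmonic, 1 M) above the reactant at its lowest located minimum at ωB97M-V/def2-TZVP//B3LYP-D3(BJ)/def2-SVP in the gas phase that comes to 20.7 kcal/mol. The low-mode treatment at that same reference gives a barrier in free energy (low modes after Grimme, 1 M) above the reactant at its lowest located minimum at ωB97M-V/def2-TZVP//B3LYP-D3(BJ)/def2-SVP in the gas phase that comes to 20.5 kcal/mol.

That leaves the far side of the pass, the open chain itself. The geometry level shows a reaction energy in electronic energy between the minima at the two ends of the path at B3LYP-D3(BJ)/def2-SVP in the gas phase that comes to -11.1 kcal/mol. The step shows a reaction energy in electronic energy between the minima at the two ends of the path at ωB97M-V/def2-TZVP//B3LYP-D3(BJ)/def2-SVP in the gas phase that comes to -6.7 kcal/mol.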